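Bonds to make and break, read off `[CH2:6]=[S+:3][O-:5].N#Cc1cccc([C:1]#[CH:7])c1>>N#Cc1cccc([C:1]2=[CH:7][CH2:6][S:3][O:5]2)c1`. C6-C7 and O5-C1 form. C6-S3 drops to a single bond. C7-C1 drops to a double bond.

Left partner: a chain of three atoms, C6, S3 and O5, with a methylene end at C6, a double bond from C6 to S3, and formal charges as drawn, plus on S3 and minus on O5. Right partner: a six-membered carbon ring with two groups on it, a cyano group and an alkyne, meta to each other. C1 is the alkyne carbon attached to the ring. C7 is the terminal alkyne carbon and carries hydrogen.

So what joins what? The two ends of the chain go to the two alkyne carbons: C6 bonds to C7, O5 bonds to C1. That fixes the orientation, with the oxygen end on the ring-bearing carbon and the methylene end on the terminal carbon. Three atoms from one partner and two from the other close a ring, and nothing is lost: the product holds every atom of both partners.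

Walking round the drawn product: C1, C7, C6, S3, O5 and back to C1, a five-membered ring. C1 keeps the aryl group and has its double bond to C7. C7 keeps its hydrogen. C6 is now a methylene between C7 and S3, and S3 is bonded to C6 and O5. The formal charges are gone in the product as drawn. The cyano group and the aryl ring come through unchanged, and none of their bonds are on my list.

At the saddle point, the reacting atoms form a ring of five atoms.

Each number in a solvent rests on single points at the gas-phase geometries, in electronic energy at B3LYP-D3(BJ)/def2-SVP, and is set against the gas phase; the barrier is counted from the complex of the two partners; up to 0.5 kcal/mol counts as about the same. For this step the calculation gives a barrier of 16.7 kcal/mol in the gas phase. For acetonitrile, the conductor-like model lowers the barrier by 0.7 kcal/mol; SMD lowers it by 1.5 kcal/mol. For toluene, the conductor-like model lowers the barrier by 0.3 kcal/mol; SMD lowers it by 1.0 kcal/mol: the first counts as about the same as in the gas phase. In the conductor-like model the barrier comes out about the same in acetonitrile and in toluene: 0.4 kcal/mol apart. The charges are IAO charges. The labelled atoms are C6, S3 and O5 of the chain and C1 and C7 of the alkyne, and at them C6-C7 and O5-C1 form, C6-S3 drops to a single bond and C7-C1 drops to a double bond. Signs aside, the labelled atoms bear 0.31 e less charge at the transition state than at the reactant end of the path. Of every 100 steps computed alike whose labelled atoms bear over 0.10 e less charge, signs aside, at the transition state, acetonitrile in the conductor-like model lowers the barrier in 30, leaves it about the same in 35 and raises it in 35: this step is one of the 30 with the lower barrier; in SMD acetonitrile lowers this step's barrier. With the geometries unchanged, a better level, ωB97M-V/def2-TZVP, gives this step a gas-phase barrier of 24.7 kcal/mol.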